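`CN[C@@H:5](C)[C:8]#[N:4]`

What has to happen to the skeleton before any energy is worth asking about? One bond is made and one is lost: C5-N4 forms, and C5-C8 breaks. The whole step is `CN[C@@H:5](C)[C:8]#[N:4]>>CN[C@@H:5](C)[N+:4]#[C-:8]`.

Read the reactant `CN[C@@H:5](C)[C:8]#[N:4]` as drawn. C5 is a stereocentre carrying a hydrogen, a methyl group, a methylamino group and the cyano group, and it is held to that group through the carbon C8. C8 and N4 are joined by a triple bond. In the product `CN[C@@H:5](C)[N+:4]#[C-:8]` the same two atoms are still drawn with a triple bond between them, but now N4 is the atom attached to C5. N4 carries a formal positive charge and C8, at the free end, a formal negative one. The nitrile has turned into the isonitrile; the two-atom unit has changed the end by which it holds on, and nothing else in the drawing is touched.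

Which structures stand behind the energies? The saddle point and the minima on both sides of it were optimised at B3LYP-D3(BJ)/def2-SVP, and every other level named below is a single point on those structures. A sceptic wants the bookkeeping settled before reading any figure, and it is this: barriers are counted from the minimum at the reactant end of the path; unless something else is named they are given in electronic energy, in the gas phase, at B3LYP-D3(BJ)/def2-SVP.

How high is the barrier, and what does each of the levels make of it? The reply comes level by level: keeping the structures of the saddle point and of the minima on both sides as B3LYP-D3(BJ)/def2-SVP gave them, the barrier in electronic energy above the minimum at the reactant end of the path in the gas phase is 45.0 kcal/mol at B3LYP-D3(BJ)/def2-SVP, 46.1 kcal/mol at B3LYP/def2-SVP, 45.2 kcal/mol at M06-2X/def2-TZVP and 43.6 kcal/mol at ωB97M-V/def2-TZVP.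

What separates the two ends of the path? The geometry's own level finds a reaction energy in electronic energy between the minima at the two ends of the path at B3LYP-D3(BJ)/def2-SVP in the gas phase that comes to 15.6 kcal/mol. The second level in the row has a reaction energy in electronic energy between the minima at the two ends of the path at B3LYP/def2-SVP//B3LYP-D3(BJ)/def2-SVP in the gas phase that comes to 15.8 kcal/mol. The next level in line yields a reaction energy in electronic energy between the minima at the two ends of the path at M06-2X/def2-TZVP//B3LYP-D3(BJ)/def2-SVP in the gas phase that comes to 15.7 kcal/mol. The remaining one returns a reaction energy in electronic energy between the minima at the two ends of the path at ωB97M-V/def2-TZVP//B3LYP-D3(BJ)/def2-SVP in the gas phase that comes to 15.9 kcal/mol.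

By how much, and in which direction, does a level differ from the one that supplied the structures? For the barrier, set against B3LYP-D3(BJ)/def2-SVP, M06-2X/def2-TZVP//B3LYP-D3(BJ)/def2-SVP moves the barrier, counted from the minimum at the reactant end of the path, by 0.2 kcal/mol, which counts as about the same, both in electronic energy in the gas phase. Turning to the remaining level, set against B3LYP-D3(BJ)/def2-SVP, ωB97M-V/def2-TZVP//B3LYP-D3(BJ)/def2-SVP lowers the barrier, counted from the minimum at the reactant end of the path, by 1.5 kcal/mol, both in electronic energy in the gas phase.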